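How does this four-membered ring come open, and how high is the climb?

Start with the bonds: in `O=[C:6]1[CH:7]=[C:5](C(F)F)[CH2:2]1>>O=[C:6]=[CH:7][C:5](C(F)F)=[CH2:2]` one bond breaks, C6-C2, and no new bond forms between atoms that were apart. Now read the labels on the left-hand structure. C6 carries the oxygen and is bonded to C7 and C2. C7 bears one hydrogen and is joined to C5 by the ring's double bond. C5 carries the difluoromethyl group and is bonded to C2, a methylene carbon. The reactant has a ring of four carbon atoms, and the product has no ring.

On the right-hand side, C6 stands between the oxygen and C7, with a double bond to each, and C2 is a terminal methylene group on C5. Reading along the open chain of the product, the atoms come as C2, C5, C7, C6 and then the oxygen. Compare the two sides bond by bond: C7-C5 drops to a single bond, C5-C2 rises to a double bond, and C6-C7 rises to a double bond. The difluoromethyl group stays on C5 on both sides.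

As drawn, from left to right, this step is an electrocyclic ring opening of a cyclobutenone to a vinylketene.

The height of the climb and the place of its top come from the calculation. For the walk along the path, unless the sentence names something else, read every energy as electronic energy at B3LYP-D3(BJ)/def2-SVP in the gas phase and every barrier as measured from the minimum at the reactant end of the path. The bond orders are of Wiberg's kind, in the IAO basis and the charges are IAO charges. Along the path the bonds change in one stage.

Keep your eye on C6-C2: the point at 1% of the stretch of the path in which the bonds change has an electronic energy at B3LYP-D3(BJ)/def2-SVP in the gas phase of 7.1 kcal/mol above the minimum at the reactant end of the path, with 1.66 Å for C6-C2 (bond order 0.87).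

Where does the transition state lie? The transition state lies at 54% of the stretch of the path in which the bonds change. How high does it stand? The climb comes out as a 25.2 kcal/mol barrier above the minimum at the reactant end of the path, in electronic energy at B3LYP-D3(BJ)/def2-SVP in the gas phase. Beside it stands a 28.2 kcal/mol barrier above the minimum at the reactant end of the path, in electronic energy at ωB97M-V/def2-TZVP//B3LYP-D3(BJ)/def2-SVP in the gas phase.

How far has C6-C2 come in its own change at that top? At the transition state the breaking bond stands at 55% of its change in bond order; under 40% counts as early and over 60% as late, so it is central; the per cent of the stretch measures something else, the place on the way. At what place on the path has C6-C2 made half of its change? C6-C2 has made half of its change by 51% of the stretch of the path in which the bonds change.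

Now look again at C6-C2: the point at 54% of the stretch of the path in which the bonds change has an electronic energy at B3LYP-D3(BJ)/def2-SVP in the gas phase of 25.2 kcal/mol above the minimum at the reactant end of the path, with 2.10 Å for C6-C2 (bond order 0.45). The path goes on beyond the point at 54% of that stretch: the energy there is still 30.5 kcal/mol above the minimum at the product end of the path. The whole step comes to a -5.3 kcal/mol reaction energy between the minima at the two ends of the path, in electronic energy at B3LYP-D3(BJ)/def2-SVP in the gas phase.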